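In `[CH2:1]=[CH:5][O:9][CH2:3]/[CH:4]=[CH:2]\Cl` an oxygen atom, O9, joins a vinyl group (C5 and C1) to an allyl fragment (C3, C4 and C2), and the outer allyl carbon C2 bears a chlorine that stands cis to C3 across the double bond. C1 and C2 are the two chain ends. In the product `[CH2:3]=[CH:4][C@H:2](Cl)[CH2:1][CH:5]=[O:9]` C1-C2 forms and O9-C3 breaks. C5-O9 rises to a double bond, and so an aldehyde results. C3-C4 rises to a double bond as well. C1-C5 drops to a single bond and C4-C2 drops to a single bond. The chlorine ends on a saturated carbon next to the new vinyl group. At the transition state the reacting atoms form a ring of six atoms in a chair shape.

The forecaster reasoned that a cis substituent on the allyl terminus would take a pseudoaxial place in the chair and would raise the barrier somewhat. It reasoned that chlorine at the bond-forming carbon would polarise only mildly and would not speed the step as an oxygen or nitrogen donor would. A barrier a little above that of the unsubstituted parent ether was therefore expected. For the reaction energy the forecaster argued that trading a carbon-oxygen single bond and a carbon-carbon double bond for a carbon-carbon single bond and a carbonyl group should release much energy. It thought that moving the chlorine from an alkene carbon to a saturated one would change the balance hardly at all.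

A convention comes before the energies: unless something else is named, an energy here is an electronic energy at ωB97M-V/def2-TZVP on geometries from B3LYP-D3(BJ)/def2-SVP in the gas phase, and a barrier is counted from the reactant at its lowest located minimum. For the saddle point the calculation finds a 35.9 kcal/mol barrier in electronic energy above the reactant at its lowest located minimum at ωB97M-V/def2-TZVP//B3LYP-D3(BJ)/def2-SVP in the gas phase. On the height of the step: the blind forecast of 29.0 kcal/mol for the barrier in electronic energy above the reactant at its lowest located minimum at ωB97M-V/def2-TZVP//B3LYP-D3(BJ)/def2-SVP in the gas phase lies 6.9 kcal/mol under the calculated value. The blind forecast of -18.0 kcal/mol for the reaction energy in electronic energy between the separate, relaxed molecules of the two sides at ωB97M-V/def2-TZVP//B3LYP-D3(BJ)/def2-SVP in the gas phase lies 2.0 kcal/mol under the calculated value and counts as a hit.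

The same saddle point carries other numbers once the kind of energy changes. Zero-point energy is the vibrational energy that a molecule keeps even in its lowest vibrational state. With it included, going from electronic energy to electronic energy with zero-point energy at B3LYP-D3(BJ)/def2-SVP in the gas phase lowers the barrier, counted from the reactant at its lowest located minimum, by 1.3 kcal/mol. Next, going from electronic energy to enthalpy at B3LYP-D3(BJ)/def2-SVP in the gas phase lowers the barrier, counted from the reactant at its lowest located minimum, by 1.8 kcal/mol. In free energy the harmonic treatment yields a 36.4 kcal/mol barrier in free energy (harmonic, 1 atm) above the reactant at its lowest located minimum at ωB97M-V/def2-TZVP//B3LYP-D3(BJ)/def2-SVP in the gas phase, and with the low modes handled differently the result is a 35.7 kcal/mol barrier in free energy (low modes after Grimme, 1 atm) above the reactant at its lowest located minimum at ωB97M-V/def2-TZVP//B3LYP-D3(BJ)/def2-SVP in the gas phase. The other standard state leaves a 36.4 kcal/mol barrier in free energy (harmonic, 1 M) above the reactant at its lowest located minimum at ωB97M-V/def2-TZVP//B3LYP-D3(BJ)/def2-SVP in the gas phase.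

The level can be varied too: keeping the structures of the saddle point and of the minima on both sides as B3LYP-D3(BJ)/def2-SVP gave them, the barrier in electronic energy above the reactant at its lowest located minimum in the gas phase is 30.2 kcal/mol at B3LYP-D3(BJ)/def2-SVP, 35.6 kcal/mol at ωB97X-D/6-311+G(d,p), 36.9 kcal/mol at ωB97X-D/def2-TZVP and 35.9 kcal/mol at ωB97M-V/def2-TZVP. Against the geometry's own level, in electronic energy in the gas phase, the change from B3LYP-D3(BJ)/def2-SVP to ωB97X-D/6-311+G(d,p)//B3LYP-D3(BJ)/def2-SVP raises the barrier, counted from the reactant at its lowest located minimum, by 5.3 kcal/mol. Likewise, in electronic energy in the gas phase, the change from B3LYP-D3(BJ)/def2-SVP to ωB97X-D/def2-TZVP//B3LYP-D3(BJ)/def2-SVP raises the barrier, counted from the reactant at its lowest located minimum, by 6.6 kcal/mol.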